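The forecaster in this case could see the drawn structures and the list of bonds that change, and it could see no number from the calculation: neither a barrier nor a length. The step as drawn is `c1cnc2n(-c3ccccc3)c(c(CC[C@H:9]([CH3:7])[O:8][C:3](C)=[O:1])c(O)c2c1)=O>>C[C:3](=[O:8])[OH:1].c12cccnc2n(-c2ccccc2)c(=O)c(CC[CH:9]=[CH2:7])c1O`. The drawing shows a loss of acetic acid from an acetate. In the reactant, C3 carries O1 and O8, O8 is bonded to C9, and C9 is bonded to C7, which bears H7. O1-H7 forms, while O8-C9 and C7-H7 break. C3-O1 becomes a single bond, C3-O8 turns into a double bond, and C9-C7 becomes double.

The forecaster reasoned that O1 would act as an internal base and would take H7 from C7 in the same step that broke O8-C9. It reasoned that cleavage of O8-C9 should be more advanced than the proton transfer, leaving partial cationic character on C9 and partial negative charge on the acetate unit. The forecaster judged that a secondary centre at C9 should stabilise this charge better than a primary centre. The forecaster thought that the ring system two methylene units from C9 would have only a weak inductive influence and would not conjugate with the reacting centre. It expected the barrier to resemble that of a simple secondary alkyl acetate. The forecaster judged that the entropy change on reaching the transition state should be small. It reasoned that the free energy barrier should therefore lie close to the enthalpic value. The forecaster pictured H7 as roughly shared between C7 and O1 at the transition state. It reasoned that oxygen would be the stronger base and that the developing cationic character would acidify H7. It expected the proton transfer to be less advanced than the heavy-atom cleavage, so H7 should not be fully delivered to O1.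

A neural network potential named OrbMol v2 supplied the energies and structures. The potential approximates ωB97M-V in def2-TZVPD. A small network taught on like steps at the potential's target DFT level adjusted the electronic energies and left the geometries unchanged. The measure is gas-phase free energy (low modes after Grimme, 298 K, 1 atm), from the minimum at the start of the path. The calculation gives the step a 43.1 kcal/mol barrier. The blind guess of 44.0 kcal/mol for the barrier lay 0.9 kcal/mol too high. The overall balance is a 7.8 kcal/mol reaction energy, from start to end of the path, the products staying together as one complex. One initial conformer underlies the barrier.

GFN2-xTB gave the bond orders, of Wiberg's kind. The carbon-oxygen bond at C9 comes next. The optimised structures show O8-C9 at 1.46 Å at the reactant end of the path and O8-C9 at 2.21 Å in the transition state. The saddle point carries an O8-C9 bond order of 0.21. Around C3 and at C9-C7 there are a C3-O1 bond order of 1.45, a C3-O8 bond order of 1.44 and a C9-C7 bond order of 1.40.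

The remaining atom is H7, which is bonded to C7 in the reactant and to O1 in the product. The saddle point shows a C7-H7 bond order of 0.54 at the transition state and an O1-H7 bond order of 0.27. On the carbon side of H7, the structures give C7-H7 at 1.09 Å at the reactant end of the path and C7-H7 at 1.25 Å at the transition state. The forecast of 1.30 Å for C7-H7 turned out 0.05 Å too long. The oxygen side has O1-H7 measuring 0.98 Å at the path's product end and O1-H7 at 1.43 Å at the saddle. The guess of 1.31 Å for O1-H7 was 0.12 Å too short. A hydrogen bond that is not drawn joins a hydroxyl hydrogen to O8 at all three points. Not drawn is a hydrogen bond at the end, from the former H7 to a hydroxyl oxygen. The correction enters the electronic energy only, and the thermal terms are the potential's own.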